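Each reactant, `O=C([C@@H:4]1[CH2:9][C@H:7]2[CH:10]=[CH:2][C@@H:6]1[CH:3]=[CH:5]2)C(F)(F)F` and `Brc1ccc([C@@H:4]2[CH2:9][C@H:7]3[CH:5]=[CH:3][C@@H:6]2[CH:2]=[CH:10]3)cc1`, is a bicyclic system in which the bridgehead carbons C6 and C7 are spanned by the two-carbon unit C4-C9 and by two bridges that each carry a carbon-carbon double bond. Two bonds break, C6-C4 and C7-C9, and the skeleton comes apart into benzene, `c1ccccc1`, and a vinyl compound, `[CH2:9]=[CH:4]C(=O)C(F)(F)F` in one member and `[CH2:9]=[CH:4]c1ccc(Br)cc1` in the other. The one change stands on C4, an atom that loses a bond in this step: one member carries a trifluoroacetyl group there, the other a 4-bromophenyl group. C9 is a methylene carbon in both.

The forecaster reasoned that the group on C4 would stabilize a partial charge developing at that carbon. The trifluoroacetyl group should take up that electron density into its carbonyl, with the trifluoromethyl group reinforcing the effect. The 4-bromophenyl group should offer only moderate stabilization through conjugation of its ring with the forming double bond. The forecaster concluded that the trifluoroacetyl member would have the lower barrier. It also expected an early transition state to damp the substituent effect, and that damping would limit the gap between the two barriers.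

Barriers are counted from the reactant at its lowest located minimum; unless something else is named they are given in electronic energy, in the gas phase, at ωB97M-V/def2-TZVP//B3LYP-D3(BJ)/def2-SVP. Taking the order of the two members, the blind forecast that the trifluoroacetyl member would have the lower barrier holds: the barrier in electronic energy above the reactant at its lowest located minimum at ωB97M-V/def2-TZVP//B3LYP-D3(BJ)/def2-SVP in the gas phase for the 4-bromophenyl member, 31.7 kcal/mol, is higher than that for the trifluoroacetyl member, 26.8 kcal/mol. On the width of the gap, the blind forecast of 3.0 kcal/mol for the gap by which the trifluoroacetyl member would lie below the other, both barriers taken in electronic energy above the reactant at its lowest located minimum at ωB97M-V/def2-TZVP//B3LYP-D3(BJ)/def2-SVP in the gas phase, came out 1.9 kcal/mol too small, which counts as a hit. Between the members, the barrier in electronic energy above the reactant at its lowest located minimum at ωB97M-V/def2-TZVP//B3LYP-D3(BJ)/def2-SVP in the gas phase of the 4-bromophenyl member lies 4.9 kcal/mol above that of the trifluoroacetyl member.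

For the transition states, by bond order is meant the Wiberg bond order in the IAO basis, by charge the IAO charge, at B3LYP-D3(BJ)/def2-SVP. The transition state is central in both members. That is later along the path than the forecaster expected. The group stands on C4. The bond to ask about next is C6-C4. C6-C4 at the transition state of the 4-bromophenyl member, 2.28 Å, is shorter than that bond at the transition state of the trifluoroacetyl member, 2.38 Å. The other breaking bond is C7-C9. C7-C9 at the transition state of the trifluoroacetyl member, 1.81 Å, is shorter than that bond at the transition state of the 4-bromophenyl member, 1.93 Å. Within each transition state, at the transition state of the trifluoroacetyl member, C7-C9 is less advanced than C6-C4, and C6-C4 is further along than C7-C9 at the transition state of the 4-bromophenyl member.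

The charges on the four carbons of the breaking bonds come next. The charge on C4 at the transition state of the 4-bromophenyl member, -0.14 e, is more positive than that at the transition state of the trifluoroacetyl member, -0.21 e, and the charge on C9 at the transition state of the 4-bromophenyl member, -0.26 e, is more negative than that at the transition state of the trifluoroacetyl member, -0.23 e. On the carbons that end up in benzene, the charge on C6 at the transition state of the trifluoroacetyl member, -0.09 e, is more positive than that at the transition state of the 4-bromophenyl member, -0.12 e, while the charge on C7 at the transition state of the trifluoroacetyl member, -0.10 e, and that at the transition state of the 4-bromophenyl member, -0.10 e, are about the same.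

The step ends at the separated products, where the reaction energy in electronic energy between the separate, relaxed molecules of the two sides at ωB97M-V/def2-TZVP//B3LYP-D3(BJ)/def2-SVP in the gas phase for the trifluoroacetyl member, -0.7 kcal/mol, is higher than that for the 4-bromophenyl member, -3.0 kcal/mol. How does the barrier go with the C6-C4 distance at the transition state?

In this pair the lower barrier in electronic energy above the reactant at its lowest located minimum at ωB97M-V/def2-TZVP//B3LYP-D3(BJ)/def2-SVP in the gas phase goes with the longer C6-C4 distance at the transition state.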